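`COC(=O)[C:7](C)=[N+:5]=[N-:1].COC(=O)CC[C:6]#[CH:9]`

The ring in which the bonds change is a ring of five reacting atoms at the saddle point, C7, N5, N1, C6 and C9, and it comes from the reaction `COC(=O)[C:7](C)=[N+:5]=[N-:1].COC(=O)CC[C:6]#[CH:9]>>COC(=O)CC[C:6]1=[CH:9][C@:7](C)(C(=O)OC)[N:5]=[N:1]1`. As drawn, from left to right, this step is a 1,3-dipolar cycloaddition of a diazo compound to an alkyne.

Which bonds must change? C7 carries a methyl group and an ester group, and N1 is the end nitrogen of the diazo unit. C9 carries a hydrogen, and C6 carries the chain that ends in the second ester group. Two bonds form, C7-C9 and N1-C6. C7-N5 drops to a single bond, and C9-C6 is drawn triple on the left and double on the right.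

How high is the barrier on the level of the geometry? The saddle point and the minima on both sides were optimised at B3LYP-D3(BJ)/def2-SVP, and each further level is a single point on those structures. Here, unless something else is named, barriers are counted from the separated molecules and given in electronic energy, in the gas phase, at B3LYP-D3(BJ)/def2-SVP. The saddle point stands at a 12.9 kcal/mol barrier in electronic energy above the separated molecules at B3LYP-D3(BJ)/def2-SVP in the gas phase. The step as drawn comes with a -48.0 kcal/mol reaction energy in electronic energy between the separate, relaxed molecules of the two sides at B3LYP-D3(BJ)/def2-SVP in the gas phase.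

What does a change of basis set give, at B3LYP-D3(BJ)/def2-TZVP? The saddle point now stands at a 17.7 kcal/mol barrier in electronic energy above the separated molecules at B3LYP-D3(BJ)/def2-TZVP//B3LYP-D3(BJ)/def2-SVP in the gas phase. The two sides come out with a -40.2 kcal/mol reaction energy in electronic energy between the separate, relaxed molecules of the two sides at B3LYP-D3(BJ)/def2-TZVP//B3LYP-D3(BJ)/def2-SVP in the gas phase. With B3LYP-D3(BJ)/def2-SVP as the reference, B3LYP-D3(BJ)/def2-TZVP//B3LYP-D3(BJ)/def2-SVP gives a barrier, counted from the separated molecules, that is 4.8 kcal/mol higher, in electronic energy in the gas phase.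

What about PBE0-D3(BJ)/def2-TZVP? A single point there yields a 16.9 kcal/mol barrier in electronic energy above the separated molecules at PBE0-D3(BJ)/def2-TZVP//B3LYP-D3(BJ)/def2-SVP in the gas phase. For the whole step it yields a -49.6 kcal/mol reaction energy in electronic energy between the separate, relaxed molecules of the two sides at PBE0-D3(BJ)/def2-TZVP//B3LYP-D3(BJ)/def2-SVP in the gas phase. With B3LYP-D3(BJ)/def2-SVP as the reference, PBE0-D3(BJ)/def2-TZVP//B3LYP-D3(BJ)/def2-SVP gives a barrier, counted from the separated molecules, that is 4.0 kcal/mol higher, in electronic energy in the gas phase.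

And M06-2X/def2-TZVP? The same structures now carry a 21.4 kcal/mol barrier in electronic energy above the separated molecules at M06-2X/def2-TZVP//B3LYP-D3(BJ)/def2-SVP in the gas phase. The step carries a -42.8 kcal/mol reaction energy in electronic energy between the separate, relaxed molecules of the two sides at M06-2X/def2-TZVP//B3LYP-D3(BJ)/def2-SVP in the gas phase. With B3LYP-D3(BJ)/def2-SVP as the reference, M06-2X/def2-TZVP//B3LYP-D3(BJ)/def2-SVP gives a barrier, counted from the separated molecules, that is 8.5 kcal/mol higher, in electronic energy in the gas phase.

That leaves two levels with one name and two basis sets. What does ωB97X-D/def2-SVP give? The saddle point has a 17.2 kcal/mol barrier in electronic energy above the separated molecules at ωB97X-D/def2-SVP//B3LYP-D3(BJ)/def2-SVP in the gas phase. The step has a -53.2 kcal/mol reaction energy in electronic energy between the separate, relaxed molecules of the two sides at ωB97X-D/def2-SVP//B3LYP-D3(BJ)/def2-SVP in the gas phase. With B3LYP-D3(BJ)/def2-SVP as the reference, ωB97X-D/def2-SVP//B3LYP-D3(BJ)/def2-SVP gives a barrier, counted from the separated molecules, that is 4.3 kcal/mol higher, in electronic energy in the gas phase.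

What does ωB97X-D/6-311+G(d,p) give? The calculation arrives at a 19.5 kcal/mol barrier in electronic energy above the separated molecules at ωB97X-D/6-311+G(d,p)//B3LYP-D3(BJ)/def2-SVP in the gas phase. For the two sides it arrives at a -48.8 kcal/mol reaction energy in electronic energy between the separate, relaxed molecules of the two sides at ωB97X-D/6-311+G(d,p)//B3LYP-D3(BJ)/def2-SVP in the gas phase. With B3LYP-D3(BJ)/def2-SVP as the reference, ωB97X-D/6-311+G(d,p)//B3LYP-D3(BJ)/def2-SVP gives a barrier, counted from the separated molecules, that is 6.6 kcal/mol higher, in electronic energy in the gas phase.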